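Both lactones have the same six-membered ring, `O=[C:9]1[CH2:8][CH:6]=[CH:4][C@H:2](C2CCCC2)[O:1]1` for the cyclopentyl member and `C[Si](C)(C)C[C@H:2]1[CH:4]=[CH:6][CH2:8][C:9](=O)[O:1]1` for the (trimethylsilyl)methyl member, and they differ in one group. Going round the ring from the oxygen O1, one meets C2, which bears the varied group, then the double bond C6-C4, the methylene carbon C8 and the carbonyl carbon C9. The step breaks C2-O1 and C8-C9. O1 and C9 leave as carbon dioxide, and C2, C4, C6 and C8 remain as a diene. The varied group sits directly on C2, an atom that loses a bond. The next atom outward is a ring carbon of the cyclopentyl group in one member and a methylene carbon bearing silicon in the other.

The forecaster reasoned that C2-O1 would be the weak link of the ring. The forecaster expected C2 to take on partial positive character as that bond lengthened, and it argued that a group able to stabilise such a charge would lower the barrier. The forecaster judged the cyclopentyl group an ordinary alkyl donor. It thought the carbon-silicon bond of the other group would be an excellent donor toward C2. The forecaster expected the (trimethylsilyl)methyl member to have the lower barrier, and it guessed a figure for the gap between the two.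

Energies are given in electronic energy at ωB97M-V/def2-TZVP//B3LYP-D3(BJ)/def2-SVP in the gas phase, unless something else is named, and a barrier is counted from the reactant at its lowest located minimum. Concerning the order of the two members, the blind forecast that the (trimethylsilyl)methyl member would have the lower barrier holds: the barrier in electronic energy above the reactant at its lowest located minimum at ωB97M-V/def2-TZVP//B3LYP-D3(BJ)/def2-SVP in the gas phase for the cyclopentyl member, 49.7 kcal/mol, is higher than that for the (trimethylsilyl)methyl member, 45.9 kcal/mol. In the calculation, the barrier in electronic energy above the reactant at its lowest located minimum at ωB97M-V/def2-TZVP//B3LYP-D3(BJ)/def2-SVP in the gas phase of the (trimethylsilyl)methyl member lies 3.8 kcal/mol below that of the cyclopentyl member. The blind forecast of 3.0 kcal/mol for the gap by which the (trimethylsilyl)methyl member would lie below the other, both barriers taken in electronic energy above the reactant at its lowest located minimum at ωB97M-V/def2-TZVP//B3LYP-D3(BJ)/def2-SVP in the gas phase, came out 0.8 kcal/mol too small, which counts as a hit.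

The transition states come next, and by bond order is meant the Wiberg bond order in the IAO basis, at B3LYP-D3(BJ)/def2-SVP. The bond to ask about next is C2-O1, on the atom that carries the group, and then C8-C9. The two members are about the same in the mean share of their change in bond order that the two breaking bonds have made, the share of its change in bond order that C8-C9 has made and the share of its change in bond order that C2-O1 has made, all at the transition state. Within each member, the two breaking bonds can also be set against each other. C2-O1 is further along than C8-C9 at the transition state of the cyclopentyl member, and at the transition state of the (trimethylsilyl)methyl member, C8-C9 is less advanced than C2-O1. On how evenly the bonds change, the synchronicity at the transition state of the (trimethylsilyl)methyl member, 0.59, is smaller than that at the transition state of the cyclopentyl member, 0.67. As for the place of the saddle point along the path, the transition state is central in both members.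

The step ends with carbon dioxide and the diene apart, and the reaction energy in electronic energy between the separate, relaxed molecules of the two sides at ωB97M-V/def2-TZVP//B3LYP-D3(BJ)/def2-SVP in the gas phase for the cyclopentyl member, 4.9 kcal/mol, is higher than that for the (trimethylsilyl)methyl member, 2.8 kcal/mol. For comparison, the barrier in electronic energy above the reactant at its lowest located minimum at B3LYP-D3(BJ)/def2-SVP in the gas phase for the (trimethylsilyl)methyl member, 39.3 kcal/mol, is lower than that for the cyclopentyl member, 43.4 kcal/mol.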